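The phenyl member: `CO[C:4]([O:7][CH2:6][C:8](c1ccccc1)=[CH2:1])=[S:3]>>CO[C:4](=[O:7])[S:3][CH2:1][C:8](c1ccccc1)=[CH2:6]`

The 3-cyanophenyl member: `CO[C:4]([O:7][CH2:6][C:8](c1cccc(C#N)c1)=[CH2:1])=[S:3]>>CO[C:4](=[O:7])[S:3][CH2:1][C:8](c1cccc(C#N)c1)=[CH2:6]`

Read from left to right, both reactions drawn here are of one class: each is a [3,3] rearrangement of an O-allylic thiono compound to the S-allylic thiolo compound, drawn as one step.

Same in both: the whole reacting skeleton. C4 carries a methoxy group, a double bond to the sulfur S3 and a single bond to the oxygen O7. O7 leads on to the methylene C6, C6 to the alkene carbon C8, and C8 is double-bonded to the terminal methylene C1. That makes a chain of six atoms, S3, C4, O7, C6, C8, C1, and its two ends, S3 and C1, are the atoms that meet.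

Bond changes as drawn, for both members: S3-C1 forms and O7-C6 breaks. In the same step S3-C4 drops to a single bond, C4-O7 rises to a double bond, C6-C8 rises to a double bond and C8-C1 drops to a single bond.

The one group that is changed is the aryl ring on C8: a phenyl ring in the phenyl member, and in the 3-cyanophenyl member a ring with a cyano group meta to the ring carbon bonded to C8. C8 is a chain atom that neither gains nor loses a neighbour, and its two chain bonds trade order. The ring sits directly on C8, next to C1 and C6; the cyano group is further off, outside the chain.

Each product has C4 as a carbonyl carbon holding the methoxy group and S3. S3 is bonded to C1, C1 is a methylene on C8, and C6 is now the terminal alkene methylene, with the aryl ring still on C8.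

The geometries come from B3LYP-D3(BJ)/def2-SVP for both levels; a gap is called only where it is larger than 1.0 kcal/mol; a barrier means, for both members, the height above the reactant at its lowest located minimum; all barriers here are electronic energies in the gas phase.

At B3LYP/def2-SVP, the phenyl member has a barrier of 26.3 kcal/mol and the 3-cyanophenyl member one of 27.4 kcal/mol: the phenyl member has the lower one, by 1.1 kcal/mol.

At B3LYP-D3(BJ)/def2-SVP the barrier is 23.7 kcal/mol for the phenyl member and 24.2 kcal/mol for the 3-cyanophenyl member, a gap of 0.5 kcal/mol: too close to call.

With the change of level the phenyl member's barrier moves by -2.6 kcal/mol and the 3-cyanophenyl member's by -3.2 kcal/mol: the gap (the 3-cyanophenyl member's barrier less the phenyl member's) goes from +1.1 kcal/mol to +0.5 kcal/mol and so moves by 0.6 kcal/mol.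

Among 143 counted pairs that 121 reactions of the class form, a gap moves by 0.8 kcal/mol in the median where a barrier moves by 2.5 kcal/mol (sizes alone), and by 1.6 kcal/mol or less in eight pairs of ten; of the 77 pairs whose gap is called at B3LYP/def2-SVP, the order is kept at B3LYP-D3(BJ)/def2-SVP by 55, turned round by 3 and too close to call for 19; the count holds this pair too.

Where a further pair of the class comes in, the gap at B3LYP/def2-SVP carries over to B3LYP-D3(BJ)/def2-SVP as it is, within 1.6 kcal/mol in eight cases of ten; the barriers themselves move at least twice as far: 2.5 kcal/mol in the median against 0.8 kcal/mol; none of these numbers says how accurate either level is.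

Worked on this pair: a move of 0.6 kcal/mol, within the 1.6 kcal/mol that eight of ten keep; the phenyl member has the lower barrier at B3LYP/def2-SVP; at B3LYP-D3(BJ)/def2-SVP the two are too close to call.

How often such an estimate holds was counted on some computed cases of the class; for further cases it may hold less often.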